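Question: for the shift of the carboxyl group in `C/C(=N\N)NC(=O)O` to give `[H]/N=C(\C)N(N)C(=O)O`, what did a forecast from the structures alone say about the transition state and the barrier, and what does the calculation give?

The forecaster could see the two drawn structures, the list of bonds that change, and the method and medium to be used. It saw no energy, no length and no bond order from the calculation. With labels the step reads `C/[C:4](=[N:5]\N)[NH:1][C:3](=O)O>>[H]/[N:1]=[C:4](\C)[N:5](N)[C:3](=O)O`.

The drawn structures say this. The carboxyl carbon C3 is bonded to N1 in the reactant, and N1 also carries a hydrogen. N1 is bonded to C4, which bears a methyl group and is double-bonded to N5. N5 carries the terminal amino group. In the product C3 is bonded to N5. The bond C3-N5 forms, and the bond N1-C3 breaks. N1-C4 rises to a double bond, and C4-N5 drops to a single bond. The hydrogen stays on N1. The atoms N1, C4, N5 and C3 close a ring of four atoms at the transition state.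

Now the reasoning of the forecast. The forecaster pictured C3 partly bonded to both nitrogens inside the four-membered ring. The forecaster reasoned that the carbonyl group keeps a neighbouring nitrogen lone pair on both sides of the step. It thought that the energy change should therefore be small. From this the forecaster concluded that the transition state would be central. The forecaster argued that a migrating carbon with two oxygens on it should hold both partial bonds stretched beyond ordinary single-bond length. It expected the breaking bond to be somewhat the shorter of the two. For the barrier, the forecaster reasoned that the angles at C3 and C4 in the small ring would be costly. It thought that the lone pair of N5 would have to approach C3 at a cost in conjugation. The forecaster assumed that no proton relay would help in the gas phase, and it expected the climb to be hard on these grounds.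

Next comes the calculation, starting with geometry. At the outset the calculation gives N1-C3 at 1.42 Å at the reactant end of the path. For the saddle point it gives lengths of 1.73 Å for C3-N5 and 1.76 Å for N1-C3 at the transition state. Once the shift is complete it gives C3-N5 at 1.44 Å at the product end of the path.

How far have the bonds changed at the saddle point? A definition is needed here: by bond order is meant the Wiberg bond order in the IAO basis, by charge the IAO charge, at B3LYP-D3(BJ)/def2-SVP. The calculation gives C3-N5 with a bond order of 0.55 at the transition state and N1-C3 with a bond order of 0.55. In the backbone of the ring it gives N1-C4 with a bond order of 1.39 and C4-N5 with a bond order of 1.45. As a share of the whole change, on average the two forming and breaking bonds stand at 52% of their change in bond order. As for the course of the path, the path has a single stage.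

The energies come now, and their convention is stated once: what follows is electronic energy at ωB97M-V/def2-TZVP on geometries from B3LYP-D3(BJ)/def2-SVP in the gas phase wherever nothing else is named, with each barrier counted from the minimum at the reactant end of the path. For the climb to the four-membered ring the calculation gives a barrier of 47.3 kcal/mol in electronic energy above the minimum at the reactant end of the path at ωB97M-V/def2-TZVP//B3LYP-D3(BJ)/def2-SVP in the gas phase. For the whole step it gives a reaction energy of -1.5 kcal/mol in electronic energy between the minima at the two ends of the path at ωB97M-V/def2-TZVP//B3LYP-D3(BJ)/def2-SVP in the gas phase.

The verdicts go item by item. On the place of the saddle point along the path: the blind forecast that the transition state would be central holds: the transition state is central. On the forming bond: the blind forecast of 1.92 Å for C3-N5 at the transition state came out 0.19 Å too long. On the breaking bond: the forecast of 1.87 Å for N1-C3 came out 0.11 Å too long, which counts as a hit. On the height of the climb: the blind forecast of 34.0 kcal/mol for the barrier in electronic energy above the minimum at the reactant end of the path at ωB97M-V/def2-TZVP//B3LYP-D3(BJ)/def2-SVP in the gas phase came out 13.3 kcal/mol too low.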